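Start with what you can read off the drawing, at the atoms that react. In `O=C(c1ccc([C:1]#[N+:7][S-:4])cc1)C(F)(F)F`, C1 bears a benzene ring, and para to it that ring carries a trifluoroacetyl group, a ketone carbonyl with a trifluoromethyl group on it. C1 is triple-bonded to N7, and N7 is joined to S4, the end of the chain; the drawing puts a formal plus charge on N7 and a formal minus charge on S4. In `Br[C:2]#[CH:9]`, C2 bears a bromine atom and C9 a hydrogen atom, with a triple bond between them. The right side of the step is one molecule, `O=C(c1ccc(-[c:1]2[n:7][s:4][c:2](Br)[cH:9]2)cc1)C(F)(F)F`. As drawn, from left to right, this step is a 1,3-dipolar cycloaddition of a nitrile sulfide to an alkyne.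

Which bonds are new on the product side? You find two: C1-C9 forms, and S4-C2 forms. Which are gone? Nothing is gone as a link between two atoms. What has become of the two triple bonds? C1-N7, triple in the nitrile sulfide, is a ring bond of the product, as is C9-C2, triple in the alkyne. The product has a five-membered ring of one nitrogen, one sulfur and three carbons. Which end of the alkyne meets which end of the nitrile sulfide? The sulfur S4 is bonded to C2, the carbon with the bromine, and C1 is bonded to C9, the carbon with the hydrogen. The formal charges on N7 and S4 are absent from the product as drawn.

By reaction energy is meant the difference between the separate, relaxed molecules of the two sides; electronic energies in the gas phase are used throughout; the geometries come from B3LYP-D3(BJ)/def2-SVP and stay the same at both levels. This step's reaction energy reads -85.3 kcal/mol at M06-2X/def2-TZVP and -92.5 kcal/mol at ωB97M-V/def2-TZVP: a shift of -7.2 kcal/mol. For this class (396 counted steps), the shift has a median of -6.8 kcal/mol, eight of ten from -7.8 kcal/mol to -5.9 kcal/mol; this step is among those counted and lies inside that span. Given a further step of the class, its reaction energy at M06-2X/def2-TZVP less 6.8 kcal/mol stands for the one at ωB97M-V/def2-TZVP, give or take 1.0 kcal/mol, as far as that span reaches from the median; the margin is on the shift between the two levels alone, not on how accurate either level is. Applied to this step, the rule turns -85.3 kcal/mol into -92.1 kcal/mol (less 6.8 kcal/mol); the value computed at ωB97M-V/def2-TZVP is -92.5 kcal/mol; the two values lie 0.4 kcal/mol apart, inside the margin.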